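For the step `C/[CH:6]=[N:4]/[C@:3](C)(O)[NH:8]C>>C[C@@H:6](/[N:4]=[C:3](/C)O)[NH:8]C`, how wide is the gap between the barriers from two kinds of calculation on one set of geometries, does this step go with its class, and what allowance does a next step of that class need?

The class of this step gathers steps that start from one molecule, drawn from a public data set and recomputed alike, in each of which, as here, a carbon-nitrogen bond forms, a carbon-nitrogen bond breaks, a carbon-nitrogen single bond becomes a double bond and a carbon-nitrogen double bond becomes a single bond. The sorting looks at the changing bonds and at which of them share an atom, at nothing beyond in the molecule; the members hold up to 10 non-hydrogen atoms.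

N8-C6 forms. C3-N8 breaks. Two further bonds change their order: C6-N4 drops to a single bond and C3-N4 rises to a double bond. The reactant is an open-chain imine. Its nitrogen N4 is doubly bonded to C6, which bears a methyl group and one hydrogen, and singly bonded to the stereocentre C3. Besides N4, C3 bears a methyl group, a hydroxyl group and N8, the nitrogen of a methylamino group. At the saddle point N8, C3, N4 and C6 form a ring of four atoms. The product is an open-chain imidic acid. Its new stereocentre is C6, which now bears the methylamino group as well as N4, its methyl group and its hydrogen. Its new double bond joins N4 to C3, which now bears just the methyl group and the hydroxyl group beside N4.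

The geometries come from B3LYP-D3(BJ)/def2-SVP; the barriers, electronic energies in the gas phase, count from the minimum at the reactant end of the path. The barrier of this step: 51.3 kcal/mol at M06-2X/def2-TZVP; 50.1 kcal/mol at ωB97M-V/def2-TZVP; the move, -1.2 kcal/mol. Among the 116 steps of its class computed alike the median move is -1.6 kcal/mol; between -2.4 kcal/mol and -0.6 kcal/mol lie eight of ten: this step lies inside that span. To estimate the barrier at ωB97M-V/def2-TZVP of a next step computed alike, take its barrier at M06-2X/def2-TZVP, add the median of the class and keep 1.0 kcal/mol as allowance; eight of ten or more of the counted steps lay inside. Taken as it is, this step's barrier at M06-2X/def2-TZVP misses the one at ωB97M-V/def2-TZVP by 1.2 kcal/mol; with the median added it reads 49.7 kcal/mol and misses by 0.4 kcal/mol: within the allowance. This step is one of the 116 steps counted.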